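Exam question: in the step `CO[c:1]1nc[cH:2][n:8][n:3]1.COC(C)(C)[C:5]#[CH:9]>>COC(C)(C)[c:5]1[cH:2]cn[c:1](OC)[cH:9]1.[N:8]#[N:3]`, which bonds change, where does the transition state lie and how do the bond changes run along the path?

Answer: the reactant end holds two partners, the ring `CO[c:1]1nc[cH:2][n:8][n:3]1` and the alkyne `COC(C)(C)[C:5]#[CH:9]`. The ring has six members, three carbon atoms and three nitrogen atoms. C1 carries a methoxy group and is bonded to N3 and to the third ring nitrogen. C2 carries a hydrogen and is bonded to N8 and to the third ring carbon. N3 and N8 are bonded to each other, so that nitrogen pair links C1 and C2 on one side of the ring. In the alkyne, C5 and C9 are joined by a triple bond; C5 carries a carbon that bears a methoxy group and two methyl groups, and C9 carries a hydrogen.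

Reading the two sides of the arrow, two bonds form, C1-C9 and C2-C5, and two bonds break, C1-N3 and N8-C2. N3 and N8 leave the ring as `N#N`, and C1, C9, C5 and C2 end up in the new six-membered ring of `CO[c:1]1[cH:9][c:5](C(C)(C)OC)[cH:2]cn1`, with the methoxy group still on C1.

The step drawn here, read from left to right, is a Diels-Alder reaction of a triazine or pyridazine with an alkyne in which dinitrogen leaves in the same kinetic step. From the saddle point the path followed at this level leads down to the aromatic ring and dinitrogen and passes the bicyclic adduct's geometry without stopping at a minimum.

The path can now be followed from the reactant end. Here the level is B3LYP-D3(BJ)/def2-SVP in the gas phase, energies are told in electronic energy and a barrier is measured from the complex of the two partners, save where something else is named. By bond order is meant the Wiberg bond order in the IAO basis. The atoms to look at are C1 and C9, C2 and C5, and N3 and N8. In the calculation, the point at 1% of the stretch of the path in which the bonds change has an electronic energy at B3LYP-D3(BJ)/def2-SVP in the gas phase of 19.6 kcal/mol above the complex of the two partners, with 2.44 Å for C1-C9 (bond order 0.09), 2.45 Å for C2-C5 (0.09), 1.35 Å for C1-N3 (1.29), 1.35 Å for N8-C2 (1.39).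

Where does the transition state lie? 17% of the stretch of the path in which the bonds change lies before the transition state. Judged by how far the bond changes have come at the transition state, 21% on average (under 40% early, over 60% late), the transition state is early; the per cent of the stretch says where it lies on the way, which is another measure. The climb to the saddle point is a barrier that comes to 28.0 kcal/mol in electronic energy above the complex of the two partners at B3LYP-D3(BJ)/def2-SVP in the gas phase. Beside it stands a barrier that comes to 29.3 kcal/mol in electronic energy above the complex of the two partners at ωB97M-V/def2-TZVP//B3LYP-D3(BJ)/def2-SVP in the gas phase.

How do the four bonds change, together or one after the other? Along the path C2-C5 and C1-C9 change together, and along the path N8-C2 and C1-N3 change together. Within each pair, at the transition state, C2-C5 and C1-C9 are about equally far along, and N8-C2 and C1-N3 are about equally far along at the transition state. For the forming bonds against the breaking ones, along the path C1-N3 lags behind C1-C9, and along the path C2-C5 changes before N8-C2. On the scale of the stretch, C1-C9 is half changed at 28% of the stretch of the path in which the bonds change, and C1-N3 is half changed at 71% of that stretch. For the whole step, the path runs in two stages through a single transition state, with no minimum between them.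

Now the bonds to read are C1-N3 and N8-C2, the pair that breaks. Next, the point at 75% of the stretch of the path in which the bonds change has an electronic energy at B3LYP-D3(BJ)/def2-SVP in the gas phase of 18.1 kcal/mol below the complex of the two partners, with 1.48 Å for C1-C9 (bond order 1.07), 1.48 Å for C2-C5 (1.08), 1.78 Å for C1-N3 (0.56), 1.76 Å for N8-C2 (0.61). The point at 75% of that stretch is not the path's end: its energy stands 76.0 kcal/mol above the minimum at the product end of the path. The calculation gives a reaction energy that comes to -94.1 kcal/mol in electronic energy between the minima at the two ends of the path at B3LYP-D3(BJ)/def2-SVP in the gas phase.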